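On seeing the two structures, the forecaster thought of the class of step they belong to. The step is drawn as `C/[CH:4]=[CH:1]/[CH2:3][CH2:2]/[CH:8]=[CH:9]/c1ccc(O)cc1>>C[C@@H:4]([CH:1]=[CH2:3])[C@H:9](c1ccc(O)cc1)[CH:8]=[CH2:2]`. The step drawn here, read from left to right, is a Cope rearrangement. Read off the drawing, the chain of the reactant runs from a methyl group on C4 to a para-hydroxyphenyl ring on C9. The two methylene carbons C3 and C2 stand in the middle of that chain, joined by a single bond, with a double bond on each side of them: C4 to C1 on one side, C8 to C9 on the other. The two substituted ends, C4 and C9, are the atoms that the new bond joins: C4-C9 forms and C3-C2 breaks. C1-C3 and C2-C8 each rise to a double bond, and C4-C1 and C8-C9 each drop to a single bond. C3 and C2 end up as the methylene ends of two vinyl groups, and C4 and C9 as neighbouring saturated carbons, one with the methyl group and one with the aryl ring. The path in question runs through a boat transition state: the six atoms of the ring in which the bonds form and break lie roughly as in the boat form of cyclohexane.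

The forecaster reasoned that a boat of this kind would be pushed up in energy by eclipsing. It reasoned that the central carbons of the two allyl units would repel each other through space as well. The forecaster argued that the aryl ring would lose its conjugation with the neighbouring double bond once C9 became tetrahedral. It concluded that the step should be thermodynamically uphill, and that the transition state should tend to shift later on that account. The forecaster thought the aryl ring might still spread partial radical or charge character at the transition state, and that this might ease the barrier. The forecaster pictured a transition state with a long forming bond and a breaking bond already stretched. From all this the forecaster concluded with a value for the barrier and a distance for each of C3-C2 and C4-C9, and it concluded that the transition state would be central.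

The geometry of the saddle point is the place to begin, and the bond that has to break comes first. The optimised structures have a C3-C2 distance of 1.55 Å at the reactant end of the path and a C3-C2 distance of 2.43 Å at the transition state. The forecast of 2.02 Å for C3-C2 came out 0.41 Å too short. The bond that has to form is read from the other side of the path. The calculation has a C4-C9 distance of 1.57 Å at the product end of the path and a C4-C9 distance of 2.34 Å at the transition state. The forecast of 2.22 Å for C4-C9 came out 0.12 Å too short, which counts as a hit. Set side by side at the saddle point, C4-C9 at the transition state, 2.34 Å, is shorter than C3-C2, 2.43 Å.

How far has each bond travelled at the saddle point? Here the bond orders are of Wiberg's kind, in the IAO basis and the charges are IAO charges, at B3LYP-D3(BJ)/def2-SVP. The two bonds that form and break carry C4-C9 with a bond order of 0.34 at the transition state and C3-C2 with a bond order of 0.27. C4-C9 has made 36% of its change in bond order, and C3-C2 has made 73% of its change in bond order. On average the two forming and breaking bonds stand at 54% of their change in bond order, and the calculation assigns a synchronicity of 0.66 at the transition state. The blind forecast that the transition state would be central holds: the saddle point is central. At the transition state, C3-C2 is further along than C4-C9, and along the path C4-C9 lags behind C3-C2. The path has a single stage. The bonds that end up double carry C1-C3 with a bond order of 1.55 at the transition state and C2-C8 with a bond order of 1.58. The bonds that start out double carry C4-C1 with a bond order of 1.41 and C8-C9 with a bond order of 1.36.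

Energies are the remaining question. Unless the sentence names something else, read every energy as electronic energy at ωB97M-V/def2-TZVP on geometries from B3LYP-D3(BJ)/def2-SVP in the gas phase and every barrier as measured from the minimum at the reactant end of the path. The step comes with a 5.2 kcal/mol reaction energy at ωB97M-V/def2-TZVP//B3LYP-D3(BJ)/def2-SVP in the gas phase, in electronic energy, between the minima at the two ends of the path. Two checks on the surroundings come first. At B3LYP-D3(BJ)/def2-SVP, in electronic energy, a conductor-like polarizable continuum model of acetonitrile in place of the gas phase moves the barrier, counted from the reactant at its lowest located minimum, by 0.0 kcal/mol: the two values count as about the same. At B3LYP-D3(BJ)/def2-SVP, in electronic energy, the SMD (solvation model based on density) continuum model of toluene in place of the gas phase raises the barrier, counted from the reactant at its lowest located minimum, by 1.5 kcal/mol. For the height of the barrier itself, on the geometries optimised at B3LYP-D3(BJ)/def2-SVP, the saddle point's and those of the minima on both sides, the barrier in electronic energy above the minimum at the reactant end of the path in the gas phase comes to 39.6 kcal/mol at B3LYP-D3(BJ)/def2-SVP, 38.7 kcal/mol at B3LYP-D3(BJ)/def2-TZVP, 45.8 kcal/mol at M06-2X/def2-TZVP, 44.0 kcal/mol at PBE0-D3(BJ)/def2-SVP and 47.7 kcal/mol at ωB97M-V/def2-TZVP. The blind forecast of 42.0 kcal/mol for the barrier in electronic energy above the minimum at the reactant end of the path at ωB97M-V/def2-TZVP//B3LYP-D3(BJ)/def2-SVP in the gas phase came out 5.7 kcal/mol too low.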